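`C=CC[N+:3](=[CH2:2])[O-:7].CO/[CH:9]=[CH:4]/C>>C=CC[N:3]1[CH2:2][C@@H:9](OC)[C@H:4](C)[O:7]1`

`C=CC[N+:3](=[CH2:2])[O-:7].C/[CH:4]=[CH:9]/C(F)(F)F>>C=CC[N:3]1[CH2:2][C@@H:9](C(F)(F)F)[C@H:4](C)[O:7]1`

Taken from left to right as drawn, the one reaction is a 1,3-dipolar cycloaddition of a nitrone to an alkene and so is the other.

The single change between the two structures is the group on C9: the methoxy member has a methoxy group there, the trifluoromethyl member a trifluoromethyl group. On the left-hand side of each reaction stand two molecules. One is the nitrone, the same in both members, with an allyl group on N3, the methylene carbon C2 double-bonded to N3, and O7 singly bonded to N3; N3 bears the positive formal charge and O7 the negative one. The other is an alkene with its double bond between C9 and C4, a methyl group on C4 and the varied group on C9. On the right-hand side of each reaction stands one molecule, a five-membered ring of N3, C2, C9, C4 and O7, with the formal charges gone. Two bonds are new on that side, C2-C9 and O7-C4. C2-N3 drops to a single bond, and C9-C4 drops to a single bond. The varied group sits on C9 on both sides, directly on an atom whose bonds change: on the left on an alkene carbon, on the right on a ring carbon joined to C2 and C4.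

The same structures, those optimised at B3LYP-D3(BJ)/def2-SVP, are used at both levels; lower means more negative or less positive, and a lower member is named only where the two differ by more than 1.0 kcal/mol; for both members the reaction energy is taken between the separate, relaxed molecules of the two sides, right-hand side less left-hand side; the four reaction energies are electronic energies, computed for the gas phase.

At M06-2X/def2-TZVP the reaction energy of the methoxy member is -32.8 kcal/mol and that of the trifluoromethyl member -35.1 kcal/mol; the two differ by 2.3 kcal/mol, with the trifluoromethyl member the lower.

At ωB97M-V/def2-TZVP the methoxy member shows a reaction energy of -34.7 kcal/mol, the trifluoromethyl member one of -36.1 kcal/mol, so that the trifluoromethyl member lies 1.4 kcal/mol lower.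

Run the trifluoromethyl member's reaction forwards and the methoxy member's backwards, on paper: the energy of that exchange is the trifluoromethyl member's reaction energy less the methoxy member's.

As the level changes, the methoxy member's reaction energy shifts by -1.9 kcal/mol, the trifluoromethyl member's by -1.0 kcal/mol; that takes the difference from -2.3 kcal/mol to -1.4 kcal/mol: a change of 0.9 kcal/mol.

Within the class (278 counted pairs from 342 reactions), 0.4 kcal/mol is the median size of a difference's change, 1.5 kcal/mol that of a reaction energy's shift; in eight pairs out of ten the change is 0.6 kcal/mol or less; for the 182 pairs that can be ranked at M06-2X/def2-TZVP, the ranking at ωB97M-V/def2-TZVP is the same in 168, reversed in none and too close to call in 14; that count includes this pair.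

Given a further pair from this class, the difference at M06-2X/def2-TZVP is kept as the estimate at ωB97M-V/def2-TZVP, with 0.6 kcal/mol either way covering eight cases out of ten; in 168 of the 182 ranked pairs the lower member stays the same; one reaction energy alone shifts by 1.5 kcal/mol in the median, at least double the 0.4 kcal/mol of a difference; what is measured is the change of level, not the error of either level.

Held against that rule, this pair's difference changes by 0.9 kcal/mol, outside the rule's 0.6 kcal/mol; at M06-2X/def2-TZVP as at ωB97M-V/def2-TZVP, the lower reaction energy belongs to the trifluoromethyl member.

How often such an estimate holds was counted on some computed cases of the class; for further cases it may hold less often.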